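`c1coc([CH2:6][OH:7])n1.C1CC1[CH:4]=[O:9]`

What sits at the reacting atoms? C6 bears H6 and the hydroxyl group O7-H7, and it is joined to an oxazole ring at the ring carbon between oxygen and nitrogen. C4 is an aldehyde carbon, double-bonded to O9 and joined to a cyclopropane ring. The reaction as drawn is `c1coc([CH2:6][OH:7])n1.C1CC1[CH:4]=[O:9]>>c1coc([CH:6]=[O:7])n1.C1CC1[CH2:4][OH:9]`. As drawn, from left to right, this step is an uncatalysed transfer of two hydrogens from an alcohol to a carbonyl group.

What has to change? Two bonds form, H6-C4 and H7-O9. Two bonds break, H6-C6 and O7-H7. C6-O7 rises to a double bond, and C4-O9 drops to a single bond.

What could be foreseen from the structures alone? The forecaster pictured both hydrogens moving in a single event between neutral partners. It reasoned that H6-C6 would have to break largely before H6-C4 forms. It thought that no acid or base would be at hand to loosen either bond. It expected the oxazole ring and the cyclopropyl group to ease the step slightly. It judged that the hard part should be the transfer of H6. On the balance of the step, the forecaster reasoned that conjugation with the oxazole ring should help the new aldehyde. It expected the cyclopropane ring to give up some conjugation with its carbonyl. It argued that the oxazole effect should be the stronger one. It concluded that the exchange should be slightly downhill.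

How high, then, and counted from where? The terms come first: the setting, unless another is named: electronic energy, ωB97M-V/def2-TZVP//B3LYP-D3(BJ)/def2-SVP, the gas phase, with a barrier measured from the separated molecules. The saddle point presents a barrier that comes to 32.5 kcal/mol in electronic energy above the separated molecules at ωB97M-V/def2-TZVP//B3LYP-D3(BJ)/def2-SVP in the gas phase. The blind forecast of 33.0 kcal/mol for the barrier in electronic energy above the separated molecules at ωB97M-V/def2-TZVP//B3LYP-D3(BJ)/def2-SVP in the gas phase proved 0.5 kcal/mol too high, which counts as a hit.

What if the count begins at the complex that the partners form? From that minimum the step shows a barrier that comes to 40.5 kcal/mol in electronic energy above the complex of the two partners at ωB97M-V/def2-TZVP//B3LYP-D3(BJ)/def2-SVP in the gas phase. The distance between the two zeros needs its own check. Counted from the complex of the two partners the barrier in electronic energy at B3LYP-D3(BJ)/def2-SVP in the gas phase is 12.3 kcal/mol higher than counted from the separated molecules. The depth of the complex is no sharp number here: in a double-zeta basis close partners borrow each other's basis functions, and that lowers both the complex and the transition state by a few kcal/mol against the separated molecules.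

How much of the barrier depends on the method, with the geometries left alone? With the saddle point and the minima on both sides kept as optimised at B3LYP-D3(BJ)/def2-SVP, the barrier in electronic energy above the separated molecules in the gas phase comes to 23.2 kcal/mol at B3LYP-D3(BJ)/def2-SVP, 30.4 kcal/mol at M06-2X/6-31G(d), 24.8 kcal/mol at PBE0-D3(BJ)/def2-TZVP, 31.0 kcal/mol at ωB97X-D/def2-TZVP and 32.5 kcal/mol at ωB97M-V/def2-TZVP. How far does each single replacement move the count? Set against B3LYP-D3(BJ)/def2-SVP, M06-2X/6-31G(d)//B3LYP-D3(BJ)/def2-SVP raises the barrier, counted from the separated molecules, by 7.2 kcal/mol; both barriers are in electronic energy in the gas phase. Next, set against B3LYP-D3(BJ)/def2-SVP, PBE0-D3(BJ)/def2-TZVP//B3LYP-D3(BJ)/def2-SVP raises the barrier, counted from the separated molecules, by 1.6 kcal/mol; both barriers are in electronic energy in the gas phase. Last, set against B3LYP-D3(BJ)/def2-SVP, ωB97X-D/def2-TZVP//B3LYP-D3(BJ)/def2-SVP raises the barrier, counted from the separated molecules, by 7.8 kcal/mol; both barriers are in electronic energy in the gas phase.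

Where does the step lead? The path has a reaction energy of 9.3 kcal/mol in electronic energy between the minima at the two ends of the path at ωB97M-V/def2-TZVP//B3LYP-D3(BJ)/def2-SVP in the gas phase. The same path shows a reaction energy of 9.2 kcal/mol in electronic energy between the minima at the two ends of the path at B3LYP-D3(BJ)/def2-SVP in the gas phase. The two sides have a reaction energy of 5.7 kcal/mol in electronic energy between the separate, relaxed molecules of the two sides at ωB97M-V/def2-TZVP//B3LYP-D3(BJ)/def2-SVP in the gas phase. On the balance of the step, the blind forecast of -2.0 kcal/mol for the reaction energy in electronic energy between the separate, relaxed molecules of the two sides at ωB97M-V/def2-TZVP//B3LYP-D3(BJ)/def2-SVP in the gas phase proved 7.7 kcal/mol too low.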